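Student: Looking at `CC[C:9]([CH+]/[CH:2]=[CH:8]/CC)=[CH2:7]>>CC[C+:9]1C=[CH:2][C@H:8](CC)[CH2:7]1`, which bonds have to be made and broken, and what does each carbon carry on either side?

Tutor: The one bond to make is C7-C8, and it joins the two ends of a chain of five carbons. The two double bonds of the reactant give way to it: C7-C9 drops to a single bond, and C2-C8 drops to a single bond as well. As drawn, from left to right, this step is a 4 pi electrocyclic ring closure of a pentadienyl cation.

Take the reactant one atom at a time. The chain runs from C7 through C9, then an unlabelled methine carbon, then C2, to C8. C7 is a methylene end, bearing two hydrogens, and it is doubly bonded to C9. C9 bears an ethyl group, and its remaining bond goes to the unlabelled carbon. That unlabelled carbon bears one hydrogen, and it is the atom on which the positive charge is drawn. Its other neighbour is C2, which bears one hydrogen and is doubly bonded to C8, and this double bond is drawn trans. C8 bears one hydrogen and another ethyl group.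

What is new in the product is a five-membered carbon ring, closed by the C7-C8 bond. C7 is now a ring methylene. C8 is a stereocentre, drawn with one defined configuration, and it bears its hydrogen and its ethyl group. The positive charge is now drawn on C9, which bears its ethyl group, and the one double bond of the ring lies between C2 and the unlabelled carbon.

On geometries from B3LYP-D3(BJ)/def2-SVP throughout: electronic energies in the gas phase, with barriers from the reactant at its lowest located minimum. From B3LYP-D3(BJ)/def2-SVP to B3LYP-D3(BJ)/def2-TZVP this step's barrier goes from 12.0 kcal/mol to 12.0 kcal/mol: by 0.0 kcal/mol. The class's own record, 188 steps computed alike: a median move of 0.0 kcal/mol, eight of ten from -0.8 kcal/mol to +0.4 kcal/mol: this step lies inside that span. A small median move, 0.0 kcal/mol: what counts on a next step of this class computed alike is the allowance, 0.8 kcal/mol around the barrier at B3LYP-D3(BJ)/def2-SVP with the median added: it held in eight of ten or more of these steps. For this step too the sum came within the allowance: 12.0 kcal/mol, 0.0 kcal/mol from its barrier at B3LYP-D3(BJ)/def2-TZVP; with nothing added the two barriers lie 0.0 kcal/mol apart; this step is one of the 188 steps counted.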